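`C[C:1]#[C:4]C.COC(OC)[S:9][OH:5]>>COC(OC)[S@@:9](/[C:4](C)=[CH:1]/C)=[O:5]`

`C[C:1]#[C:4]C.Fc1c(F)c(F)c([S:9][OH:5])c(F)c1F>>C/[CH:1]=[C:4](\C)[S@:9](c1c(F)c(F)c(F)c(F)c1F)=[O:5]`

Each of the two reactions drawn here, read from left to right, is a syn addition of a sulfenic acid to an alkyne over five centres, giving the vinyl sulfoxide.

Both reactions start from the same alkyne, which carries a methyl group on each of C1 and C4 and has its C1-C4 bond drawn triple. The second molecule in each reaction is a sulfenic acid: S9 is bonded to O5, O5 carries H5, and S9 bears one further group. In the dimethoxymethyl member and the pentafluorophenyl member alike, two bonds form and one breaks: C1-H5 forms, C4-S9 forms, and O5-H5 breaks. H5 thus passes from O5 to C1, and S9 becomes attached to C4. The bond between sulfur and oxygen remains, drawn single in the acid and double in the product.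

The one group that is changed is the substituent on S9, an atom that gains a bond in this step. In the dimethoxymethyl member, that substituent is a carbon bearing one hydrogen and two methoxy groups, and this carbon is bonded directly to S9. In the pentafluorophenyl member, a ring carbon is bonded directly to S9, and each of the other five ring carbons carries a fluorine. Each product is a vinyl sulfoxide. S9 carries O5, its substituent and C4; C4 also holds a methyl group; C1 holds a methyl group and the former H5; and C1-C4 is drawn double.

One set of geometries, from B3LYP-D3(BJ)/def2-SVP, serves both kinds of energy, and the harmonic frequencies come from there too; the two barriers have the same kind of zero: the separated molecules; the numbers compared are barriers at B3LYP-D3(BJ)/def2-SVP in the gas phase; no lower barrier is named where the two lie within 1.0 kcal/mol; a free energy here means 298.15 K and an ideal gas at 1 atm for every molecule; at the saddle point the two molecules move as one: of two molecules' translation and rotation only one molecule's is left, and the free energy counts that loss where the electronic energy does not.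

The dimethoxymethyl member's barrier stands at 10.2 kcal/mol and the pentafluorophenyl member's at 12.9 kcal/mol in electronic energy, a gap of 2.7 kcal/mol with the dimethoxymethyl member as the lower.

In free energy, the dimethoxymethyl member has a barrier of 20.6 kcal/mol and the pentafluorophenyl member one of 23.2 kcal/mol, a gap of 2.6 kcal/mol with the dimethoxymethyl member as the lower.

With the change of the kind of energy the dimethoxymethyl member's barrier moves by +10.4 kcal/mol and the pentafluorophenyl member's by +10.3 kcal/mol; the gap, the pentafluorophenyl member's barrier less the dimethoxymethyl member's, goes from +2.7 kcal/mol to +2.6 kcal/mol: a move of 0.1 kcal/mol.

Taking the counted pairs of the class together, 274 pairs of 197 reactions, the same change of the kind of energy moves a barrier by 10.3 kcal/mol in the median and a pair's gap by 0.3 kcal/mol, sizes without sign; eight of ten gaps move by 0.7 kcal/mol or less; counted over the 119 pairs whose gap is called in electronic energy: the same order in free energy in 101, the other order in none, too close to call in 18; this pair is among those counted.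

With a further pair of the class in view, what the gap is in electronic energy serves as the estimate in free energy, and eight of ten stay within 0.7 kcal/mol of that; the barriers themselves move at least twice as far: 10.3 kcal/mol in the median against 0.3 kcal/mol; none of these numbers says how accurate the harmonic treatment is.

This pair's own move of the gap, 0.1 kcal/mol, lies within the 0.7 kcal/mol that covers eight cases of ten; the order of the two holds, with the dimethoxymethyl member the lower in electronic energy as in free energy.

How often such an estimate holds was counted on some computed cases of the class; for further cases it may hold less often.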